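How does `CCC[C:9]1=[CH:8][C:7](=[O:6])[C:1](=[O:5])[O:4]1` give `CCCC(=O)C=C=O` and carbon monoxide, what does the transition state look like, and how high is the barrier?

At the sight of the structures the forecaster reasoned that one molecule would fall apart on its own, with C1 leaving as carbon monoxide and the other four ring atoms unfolding into an acylketene. The forecaster argued that the two adjacent carbonyl groups at C1 and C7 should leave C1-C7 weak and electron-poor. It reasoned that the breaking of that bond would let the electrons of the C7 carbonyl slide toward the ketene, and it reasoned that a lone pair on O4 would push into C9 to build the new carbonyl. The forecaster expected C1-C7 to be stretched a long way at the transition state. The forecaster expected O4-C1 to be only partly loosened there, because it thought the lone pair developing on C1 would still interact with O4 until late. The forecaster judged the acylketene and carbon monoxide to be less stable electronically than the closed ring, so it concluded that the step should cost energy. It reasoned that the transition state should therefore resemble the products and stand late on the path. The forecaster reasoned that moderate heating should drive such a loss of carbon monoxide, and it inferred its barrier from that.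

The reactant is a five-membered ring. C1 stands between O4 and C7 and carries O5, C7 carries O6, and C9 carries the propyl chain and closes the ring through O4. As drawn, O4-C1 and C1-C7 break, and C1 leaves with O5 as carbon monoxide. O4-C9 rises to a double bond, C7-C8 rises to a double bond, C1-O5 rises to a triple bond, and C8-C9 drops to a single bond. In the open product, C9 bears O4 as a ketone oxygen, C8 links C9 to C7, and O6 stands at the ketene end.

The answer begins with the saddle point that connects these two sides. The calculation locates it with a single imaginary frequency of 275i cm-1, and the path has a single stage.

Next come the two bonds to C1, beginning with the one to the ring oxygen. The optimised structures have O4-C1 at 1.39 Å at the reactant end of the path and O4-C1 at 2.06 Å at the transition state. The forecast of 1.75 Å for O4-C1 was 0.31 Å too short.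

The carbon-carbon bond is the second of the pair, and for it the optimised structures have C1-C7 at 1.56 Å at the reactant end of the path and C1-C7 at 2.07 Å at the transition state. The forecast of 2.10 Å for C1-C7 was 0.03 Å too long, which counts as a hit.

Lengths alone leave open how far each bond has changed, so bond orders are needed. By bond order is meant the Wiberg bond order in the IAO basis, by charge the IAO charge, at B3LYP-D3(BJ)/def2-SVP. For the two bonds to C1, the bond order of O4-C1 at the transition state, 0.26, is smaller than that of C1-C7, 0.36. O4-C1 stands at 74% of its change in bond order at the transition state, and C1-C7 stands at 58% of its change in bond order. Taking the pair as one, the two breaking bonds have made 66% of their change in bond order on average. On the position of the saddle point along the path, the blind forecast that the transition state would be late holds: the transition state is late. As for the sequence of the two bonds, along the path C1-C7 lags behind O4-C1. The structure also has a synchronicity of 0.88 at the transition state.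

The remaining bonds of the skeleton can be read at the same point. Around the opening ring the calculation has a bond order of 1.58 for O4-C9 at the transition state, a bond order of 1.44 for C7-C8 and a bond order of 1.21 for C8-C9. The two bonds to the carbonyl oxygens show a bond order of 2.38 for C1-O5 and a bond order of 1.95 for C7-O6.

Atom by atom, the departing carbon appears as C1 with a charge of 0.47 e at the reactant end of the path and as C1 with a charge of 0.27 e at the transition state. The ring oxygen appears as O4 with a charge of -0.32 e at the reactant end of the path and as O4 with a charge of -0.41 e at the transition state.

The energies are the last part of the answer. The level is ωB97X-D/def2-SVP//B3LYP-D3(BJ)/def2-SVP in the gas phase and the energies are given in electronic energy with zero-point energy, unless something else is named; a barrier is counted from the reactant at its lowest located minimum. For the step as a whole the calculation gives a reaction energy of 18.4 kcal/mol in electronic energy with zero-point energy between the separate, relaxed molecules of the two sides at ωB97X-D/def2-SVP//B3LYP-D3(BJ)/def2-SVP in the gas phase. Crossing the saddle point requires a barrier in electronic energy with zero-point energy above the reactant at its lowest located minimum at ωB97X-D/def2-SVP//B3LYP-D3(BJ)/def2-SVP in the gas phase that comes to 30.3 kcal/mol. The blind forecast of 31.0 kcal/mol for the barrier in electronic energy with zero-point energy above the reactant at its lowest located minimum at ωB97X-D/def2-SVP//B3LYP-D3(BJ)/def2-SVP in the gas phase was 0.7 kcal/mol too high, which counts as a hit. For steps of this kind the more reliable ωB97M-V/def2-TZVP puts the reaction energy about 8 kcal/mol lower than ωB97X-D/def2-SVP does, which would make it about +10 kcal/mol with zero-point energy for this step. For steps of this kind ωB97M-V/def2-TZVP puts the barrier about 6 kcal/mol lower than ωB97X-D/def2-SVP does.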